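`Fc1ccccc1[C@:8]12O[C@H:9]([CH:7]=[CH:6]1)[C:5](C(F)(F)F)=[C:3]2C(F)(F)F>>Fc1ccccc1-[c:8]1o[cH:9][c:5](C(F)(F)F)[c:3]1C(F)(F)F.[CH:6]#[CH:7]`

`FC(F)[C@@:8]12O[C@@H:9]([CH:7]=[CH:6]1)[C:5](C(F)(F)F)=[C:3]2C(F)(F)F>>FC(F)[c:8]1o[cH:9][c:5](C(F)(F)F)[c:3]1C(F)(F)F.[CH:6]#[CH:7]`

The pair shown is made of two reactions of a single class: from left to right as drawn, a retro-Diels-Alder loss of an alkyne from a 7-oxanorbornadiene to a furan each time.

One group separates the two reactions: C8 bears a fluorinated benzene ring in the 2-fluorophenyl member and a difluoromethyl group in the difluoromethyl member. The remaining description applies to both members. The left-hand side holds a single bicyclic molecule. Its bridgeheads, C8 and C9, are linked by three bridges: one oxygen atom; the double-bonded pair C6 and C7, with C6 on C8 and C7 on C9; and the double-bonded pair C3 and C5, each bearing a trifluoromethyl group, with C3 on C8 and C5 on C9. The right-hand side holds two molecules: a substituted furan, whose five-membered ring contains C8, the oxygen atom, C9, C5 and C3, and acetylene, made up of C6 and C7. The bonds C8-C6 and C9-C7 are gone. No new bond joins atoms that were unbonded on the left-hand side. C8-C3 rises to a double bond, and so does C5-C9. C3-C5 drops to a single bond. C7-C6 rises to a triple bond. The changed group sits directly on C8 on both sides: a bridgehead that loses its bond to C6 on the left-hand side, and a furan ring carbon next to the oxygen atom on the right-hand side. C9, the other atom that loses a bond, lies across the oxygen bridge from C8.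

One definition serves both members: right-hand side less left-hand side, taken between the separate, relaxed molecules of the two sides; two reaction energies within 1.0 kcal/mol of each other are too close to call; otherwise the more negative one is named as the lower; what is compared throughout is the electronic reaction energy in the gas phase; the structures of reactants and products were optimised once, at B3LYP-D3(BJ)/def2-SVP, and both levels use them.

At B3LYP/def2-SVP the reaction energy of the 2-fluorophenyl member is 6.0 kcal/mol and that of the difluoromethyl member 11.5 kcal/mol, so that the 2-fluorophenyl member lies 5.5 kcal/mol lower.

At B3LYP-D3(BJ)/def2-SVP, 13.4 kcal/mol is computed as the reaction energy of the 2-fluorophenyl member, 18.1 kcal/mol as that of the difluoromethyl member; the difference comes to 4.7 kcal/mol, and the lower value belongs to the 2-fluorophenyl member.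

On paper, the difluoromethyl member's reaction forwards and the 2-fluorophenyl member's backwards add up to an exchange, whose energy is the difluoromethyl member's reaction energy less the 2-fluorophenyl member's.

As the level changes, the 2-fluorophenyl member's reaction energy shifts by +7.4 kcal/mol, the difluoromethyl member's by +6.6 kcal/mol; with its sign, the difference is +5.5 kcal/mol before and +4.7 kcal/mol after the change, 0.8 kcal/mol apart.

For this class the count runs over 202 pairs, which draw on 157 reactions: the median sizes are 7.0 kcal/mol for the shift of a reaction energy and 0.3 kcal/mol for the change of a difference; in eight pairs out of ten the change stays at 0.9 kcal/mol or less; ranking is possible at B3LYP/def2-SVP for 103 pairs: at B3LYP-D3(BJ)/def2-SVP the ranking comes out the same in 98, opposite in none, too close to call in 5; this pair was itself counted.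

For a pair of the class that was not counted, no correction is applied: the difference at B3LYP/def2-SVP is taken over at B3LYP-D3(BJ)/def2-SVP, and eight times out of ten that misses by 0.9 kcal/mol or less; the lower member stays the lower in 98 of 103 pairs that can be ranked; one reaction energy alone shifts by 7.0 kcal/mol in the median, at least double the 0.3 kcal/mol of a difference; what is measured is the change of level, not the error of either level.

This pair's own difference changes by 0.8 kcal/mol between the two settings, within the rule's 0.9 kcal/mol; at B3LYP/def2-SVP as at B3LYP-D3(BJ)/def2-SVP, the lower reaction energy belongs to the 2-fluorophenyl member.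

How often such an estimate holds was counted on some computed cases of the class; for further cases it may hold less often.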